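`[H]/[N:7]=[C:6](/[C:9](N)=[C:3](C)C)[NH2:1]`

Two bonds carry this step: C3-N1 forms and C6-N1 breaks. Put simply, the amino group N1 leaves the amidine carbon C6 and lands on C3, the alkene carbon that bears the two methyl groups. The starting material is `[H]/[N:7]=[C:6](/[C:9](N)=[C:3](C)C)[NH2:1]` and what comes out is `C[C:3](C)([C:9](N)=[C:6]=[NH:7])[NH2:1]`.

Reading the drawings, C6 starts with a double bond to N7, a single bond to N1 and a single bond to C9. C9 carries its own amino group and is doubly bonded to C3. Once N1 has moved across, C9-C3 drops to a single bond and C9-C6 rises to a double bond. C6 then holds two double bonds, one to C9 and one to N7, and C3 has four single bonds: two methyl groups, C9 and N1.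

At the saddle point N1, C6, C9 and C3 make up a four-membered ring of reacting atoms, with N1 passing from one end of the three-carbon chain to the other. N7 stands outside that ring, joined to C6.

For somebody who only wants to know whether this shift is a realistic route, two questions stay open. How high is the climb to that four-membered ring? And how does the answer read when the same structures are evaluated at other levels of theory?

A word on conventions: what follows is electronic energy at B3LYP-D3(BJ)/def2-SVP in the gas phase wherever nothing else is named, with each barrier counted from the minimum at the reactant end of the path. The saddle point and the minima on either side of it were optimised at B3LYP-D3(BJ)/def2-SVP, and the other levels are single points on those structures.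

For the migration of N1 the calculation finds a barrier of 68.5 kcal/mol in electronic energy above the minimum at the reactant end of the path at B3LYP-D3(BJ)/def2-SVP in the gas phase. Next in the list of levels comes a barrier of 68.6 kcal/mol in electronic energy above the minimum at the reactant end of the path at B3LYP/def2-SVP//B3LYP-D3(BJ)/def2-SVP in the gas phase. A third evaluation yields a barrier of 69.1 kcal/mol in electronic energy above the minimum at the reactant end of the path at M06-2X/def2-TZVP//B3LYP-D3(BJ)/def2-SVP in the gas phase. The fourth returns a barrier of 67.3 kcal/mol in electronic energy above the minimum at the reactant end of the path at ωB97M-V/def2-TZVP//B3LYP-D3(BJ)/def2-SVP in the gas phase.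

What does the step cost from minimum to minimum? The optimisation level has a reaction energy of 29.6 kcal/mol in electronic energy between the minima at the two ends of the path at B3LYP-D3(BJ)/def2-SVP in the gas phase. Its partner in the same basis set comes with a reaction energy of 29.8 kcal/mol in electronic energy between the minima at the two ends of the path at B3LYP/def2-SVP//B3LYP-D3(BJ)/def2-SVP in the gas phase. Then there is a reaction energy of 26.2 kcal/mol in electronic energy between the minima at the two ends of the path at M06-2X/def2-TZVP//B3LYP-D3(BJ)/def2-SVP in the gas phase. The computed series closes with a reaction energy of 26.1 kcal/mol in electronic energy between the minima at the two ends of the path at ωB97M-V/def2-TZVP//B3LYP-D3(BJ)/def2-SVP in the gas phase.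

Now the shifts in the barrier against the level of the geometries, in the same sequence. In electronic energy in the gas phase, the change from B3LYP-D3(BJ)/def2-SVP to B3LYP/def2-SVP//B3LYP-D3(BJ)/def2-SVP moves the barrier, counted from the minimum at the reactant end of the path, by 0.0 kcal/mol, which counts as about the same. In electronic energy in the gas phase, the change from B3LYP-D3(BJ)/def2-SVP to M06-2X/def2-TZVP//B3LYP-D3(BJ)/def2-SVP moves the barrier, counted from the minimum at the reactant end of the path, by 0.6 kcal/mol, which counts as about the same. In electronic energy in the gas phase, the change from B3LYP-D3(BJ)/def2-SVP to ωB97M-V/def2-TZVP//B3LYP-D3(BJ)/def2-SVP lowers the barrier, counted from the minimum at the reactant end of the path, by 1.2 kcal/mol.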